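What can be read off the drawing before anything is calculated? The reactant `C[C:1]1=[C:2](O)C[N:8]=[C:7]1N` is a five-membered ring. C1 carries a methyl group, C2 a hydroxyl group, and C7 an amino group; N8 is the ring nitrogen, joined on one side to C7 and on the other to a methylene carbon that leads back to C2. In the ring the chain runs from C2 over C1 and C7 to N8.

Which bonds have to change on the way to the product `C[C:1]1=[C:7](N)[N:8]2C[C:2]21O`? C2-N8 forms. C2-C1 drops to a single bond, C7-C1 rises to a double bond, and C7-N8 drops to a single bond. As drawn, the product has a four-membered ring and a three-membered ring that share the edge between C2 and N8.

What would one say from the structures alone? The forecaster reasoned that a single bond is made and none is broken, so the path should run in one stage through one transition state. It reasoned that the small fused rings of the product would be costly and that the conjugation of the reactant would be lost. The step was therefore expected to be strongly uphill, and the transition state should then come late. The forecaster thought that the amino, hydroxyl and methyl groups would not outweigh this cost. It expected the twist of the ring during closure to add to the barrier.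

Now the path itself, from the reactant end. Two conventions have to be fixed: unless something else is named, an energy here is an electronic energy at B3LYP-D3(BJ)/def2-SVP in the gas phase, and a barrier is counted from the minimum at the reactant end of the path, and by bond order is meant the Wiberg bond order in the IAO basis. How do C2 and N8 stand where the bonds start to change, and what has been paid there? In the calculation, 5% into the stretch of the path in which the bonds change, the electronic energy at B3LYP-D3(BJ)/def2-SVP in the gas phase stands at 59.5 kcal/mol above the minimum at the reactant end of the path; C2-N8 is 2.09 Å long (bond order 0.16).

Where on this stretch is the top? According to the computed path, the transition state comes at 44% of the stretch of the path in which the bonds change. On its position, the blind forecast that the transition state would be late does not hold: judged by how far the bond changes have come, the transition state is central.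

How high is that top? The path's own answer is a barrier in electronic energy above the minimum at the reactant end of the path at B3LYP-D3(BJ)/def2-SVP in the gas phase that comes to 67.4 kcal/mol. A second level on the same geometries gives a barrier in electronic energy above the minimum at the reactant end of the path at ωB97M-V/def2-TZVP//B3LYP-D3(BJ)/def2-SVP in the gas phase that comes to 66.8 kcal/mol. As to the height, the blind forecast of 58.0 kcal/mol for the barrier in electronic energy above the minimum at the reactant end of the path at B3LYP-D3(BJ)/def2-SVP in the gas phase was 9.4 kcal/mol too low.

What remains to be looked at is the product end of the stretch: the distance between C2 and N8 and the energy there. Close to that end, 98% into the stretch of the path in which the bonds change, the electronic energy at B3LYP-D3(BJ)/def2-SVP in the gas phase stands at 61.7 kcal/mol above the minimum at the reactant end of the path; C2-N8 is 1.56 Å long (bond order 0.82).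

Does anything interrupt the path between these points? The blind forecast that the path would run in one stage holds: the path runs in one stage.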